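Look first at what sits on the reacting atoms in `C=[C:7]([C:1](C)=O)/[C:2](C)=[CH:9]\C`. C7 carries a terminal methylene group by a double bond, the acetyl carbon C1, and C2. C2 bears a methyl group and is drawn with a double bond to C9. C9 has one hydrogen and one methyl group. C1 is a carbonyl carbon with its own methyl group. Now compare the product, `C=[C:7]=[C:2](C)[CH:9](C)[C:1](C)=O`. The acetyl carbon has moved: C1-C7 breaks and C1-C9 forms. C7-C2 rises to a double bond, and C2-C9 drops to a single bond. C7 keeps its methylene group, so it ends up with two double bonds, and C9 ends up as a saturated carbon. The four reacting atoms C1, C7, C2 and C9 form a ring of four atoms at the transition state.

What would you expect from the drawings alone? A forecaster who saw only the structures reasoned that the carbonyl carbon could bridge both ends at once, so the path should run through a single saddle with no intermediate. The forecaster argued that the product gives up the conjugation of the starting material, so the step should be uphill and its transition state should be late. The forecaster thought that C1 would have to come nearly free of C7 before it could reach C9, so the old bond was expected to change before the new one. The forecaster judged that the migration and the lost conjugation would both add to the cost of the climb.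

Now walk the path from the reactant end. Two conventions before you start. For the energies, barriers are counted from the minimum at the reactant end of the path; unless something else is named they are given in electronic energy, in the gas phase, at B3LYP-D3(BJ)/def2-SVP. For the bonds, the bond orders are of Wiberg's kind, in the IAO basis.

Where does the acetyl carbon stand at the start of the stretch? In the calculation, 2% into the stretch of the path in which the bonds change, the electronic energy at B3LYP-D3(BJ)/def2-SVP in the gas phase stands at 22.0 kcal/mol above the minimum at the reactant end of the path; C1-C9 is 2.72 Å long (bond order 0.04), C1-C7 is 1.54 Å long (0.93). Keep your eye on the same two distances and go to the other end of the stretch. There, 99% into that stretch the energy stands at 34.7 kcal/mol; C1-C9 is 1.63 Å long (bond order 0.88), C1-C7 is 2.46 Å long (0.06).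

How many stages lie between these two points? The blind forecast that the path would run in one stage holds: the path runs in one stage. And where is the top of the path? The calculation finds that the transition state comes at 60% of the stretch of the path in which the bonds change. On its character, the blind forecast that the transition state would be late does not hold: judged by how far the bond changes have come, the transition state is central.

What about the two bonds to C1 at that top? Computed bond orders say that at the transition state, C1-C7 is further along than C1-C9. Along the path, C1-C7 reaches half of its change at 54% of the stretch of the path in which the bonds change, and C1-C9 reaches half of its change at 63% of that stretch. As for the sequence, the blind forecast that C1-C7 would change before C1-C9 along the path has the numbers leaning in its favour: they put C1-C7 ahead, though not by enough on every measure for a firm call.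

How high is the climb? The path's own saddle point has a barrier in electronic energy above the minimum at the reactant end of the path at B3LYP-D3(BJ)/def2-SVP in the gas phase that comes to 71.7 kcal/mol. On the same geometries, the second method yields a barrier in electronic energy above the minimum at the reactant end of the path at ωB97M-V/def2-TZVP//B3LYP-D3(BJ)/def2-SVP in the gas phase that comes to 74.4 kcal/mol. For the height, then: the blind forecast of 45.0 kcal/mol for the barrier in electronic energy above the minimum at the reactant end of the path at B3LYP-D3(BJ)/def2-SVP in the gas phase lies 26.7 kcal/mol under the calculated value.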